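Student: How do I think through this step from the drawing alone: `CC[C:5]#[N+:7][N-:4]C.C[C@@H](C(F)F)[CH:2]=[O:8]>>CC[C:5]1=[N:7][N:4](C)[C@@H:2]([C@@H](C)C(F)F)[O:8]1`?

Tutor: Begin with what sits on the reacting atoms. On the left, C5 carries an ethyl group and is joined to N7, and N7 is joined to N4, which carries a methyl group. C2 is the carbonyl carbon of the aldehyde, with O8 doubly bonded to it and a hydrogen on it. Next to C2 stands a carbon bearing a methyl group and a difluoromethyl group. As drawn, from left to right, this step is a 1,3-dipolar cycloaddition of a nitrile imine to a carbonyl group. Partner A is `CC[C:5]#[N+:7][N-:4]C`, which bears N4, C5 and N7, and partner B is `C[C@H]([CH:2]=[O:8])C(F)F`, which bears C2 and O8.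

Now the bonds. Two bonds form: C5-O8 and N4-C2. The product holds a five-membered ring. C5-N7 is drawn triple on the left and double on the right, and O8-C2 drops to a single bond.

That leaves several open questions. How long are the new bonds at the saddle point? Which of them has come further? Which partner gives electrons to the other? How high is the barrier, and where does the step end?

Take the lengths. The optimised transition state has C5-O8 at 2.26 Å and N4-C2 at 2.08 Å at the transition state, and its motion along the path appears as a single imaginary frequency of 254i cm-1. At the end of the path, the calculation has C5-O8 at 1.37 Å at the product end of the path and N4-C2 at 1.47 Å.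

To follow how far each bond has come, note that charges are IAO charges and bond orders are Wiberg bond orders in the IAO basis, at B3LYP-D3(BJ)/def2-SVP. The bond order of C5-O8 at the transition state, 0.17, is smaller than that of N4-C2, 0.35. Among the other reacting atoms, the calculation has a bond order of 2.23 for C5-N7 at the transition state, a bond order of 1.60 for O8-C2 and a bond order of 1.31 for N7-N4. Turning to progress, C5-O8 has made 16% of its change in bond order, and N4-C2 has made 34% of its change in bond order. At the transition state, N4-C2 is further along than C5-O8. On average the two forming bonds stand at 25% of their change in bond order at the transition state, and the transition state is early. The path runs in one stage.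

Which way does charge move? Partner A has given up 0.24 e of charge at the transition state, and partner B has taken up 0.24 e of charge at the transition state. Turning to the frontier orbitals, the gap from the HOMO of partner B to the LUMO of partner A at B3LYP-D3(BJ)/def2-SVP, 7.1 eV, is larger than the gap from the HOMO of partner A to the LUMO of partner B at B3LYP-D3(BJ)/def2-SVP, 4.4 eV.

Energies come next. Here the level is ωB97M-V/def2-TZVP//B3LYP-D3(BJ)/def2-SVP in the gas phase, energies are told in electronic energy and a barrier is measured from the separated molecules, save where something else is named. What does it cost to bend each partner into its shape at the saddle point? The electronic distortion energy of partner A at B3LYP-D3(BJ)/def2-SVP in the gas phase, 14.7 kcal/mol, is larger than that of partner B, 7.1 kcal/mol. Opposite that cost stands an electronic interaction energy of -26.6 kcal/mol between the two distorted partners at the transition state at B3LYP-D3(BJ)/def2-SVP in the gas phase.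

How high is the barrier? The calculation gives a -3.4 kcal/mol barrier in electronic energy above the separated molecules at ωB97M-V/def2-TZVP//B3LYP-D3(BJ)/def2-SVP in the gas phase. The same saddle point has a 4.4 kcal/mol barrier in electronic energy above the complex of the two partners at ωB97M-V/def2-TZVP//B3LYP-D3(BJ)/def2-SVP in the gas phase. The minus sign means that the saddle point lies below the separated molecules, which first bind to a complex 7.8 kcal/mol below them.

And where does the step end? It ends with a reaction energy that comes to -64.9 kcal/mol in electronic energy between the separate, relaxed molecules of the two sides at ωB97M-V/def2-TZVP//B3LYP-D3(BJ)/def2-SVP in the gas phase.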